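`[NH:2]=[CH2:1].C#C[NH:6][C:5]#C`

On seeing the two molecules, the forecaster thought of a four-centre group transfer through one cyclic transition state. The drawing alone shows the bookkeeping. C1-N6 forms, N2-C5 forms, and N6-C5 breaks, so an ethynyl group moves from one nitrogen to the other while the methylene carbon ends up between the two nitrogens. The reacting atoms are C1, N2, C5 and N6.

For the barrier, the forecaster reasoned that an exchange of this kind through a small ring with two nitrogen lone pairs would not be an easy one. It reasoned that attack of N6 on C1 should be the encouraging part. The forecaster judged the displacement at C5 to be the reluctant part, since that carbon should not welcome a nucleophile. It thought the linear ethynyl groups would force the ring to compress. Weighing the two against each other, the forecaster guessed a barrier above that of ordinary pericyclic additions.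

For the geometry, the forecaster reasoned that the two bonds to C5 should both be stretched at the saddle point and close to each other in length. It expected the breaking bond to be a touch shorter than the forming one, because it thought that cleavage would lag. Overall the forecaster pictured a transition state midway between complex and product.

Now the computed side, structures before energies. Names for my notes: partner A is `[CH2:1]=[NH:2]`, which bears C1 and N2, and partner B is `C#C[NH:6][C:5]#C`, which bears C5 and N6. In the optimised saddle point the reacting atoms form a ring of four atoms. The forming bond to the migrating carbon is where I look to begin with, and the saddle point has N2-C5 at 1.52 Å at the transition state, against N2-C5 at 1.35 Å at the product end of the path. The blind forecast of 1.95 Å for N2-C5 at the transition state came out 0.43 Å too long. The bond that has to let go starts with N6-C5 at 1.35 Å at the reactant end of the path, and the calculation finds N6-C5 at 1.54 Å at the transition state. On this second length, the forecast of 1.85 Å for N6-C5 came out 0.31 Å too long. The remaining ring bond shows C1-N6 at 1.93 Å.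

How far has each bond come? A convention to note down: bond orders are Wiberg bond orders in the IAO basis and charges are IAO charges, at B3LYP-D3(BJ)/def2-SVP. With that in hand, N2-C5 has made 71% of its change in bond order at the transition state, and N6-C5 has made 31% of its change in bond order. For the bond to the methylene carbon, C1-N6 has made 50% of its change in bond order. As an overall figure, the three forming and breaking bonds have made 50% of their change in bond order on average. Where that puts the saddle point along the path: the blind forecast that the transition state would be central holds: this is a central transition state.

Next the cost of getting there, split by fragment. The convention for energies: energies are given in electronic energy at ωB97M-V/def2-TZVP//B3LYP-D3(BJ)/def2-SVP in the gas phase, unless something else is named, and a barrier is counted from the complex of the two partners. Bending the two molecules into the ring geometry is uneven, because the electronic distortion energy of partner A at B3LYP-D3(BJ)/def2-SVP in the gas phase, 11.1 kcal/mol, is smaller than that of partner B, 52.1 kcal/mol. Set against that stands an electronic interaction energy of -13.4 kcal/mol between the two distorted partners at the transition state at B3LYP-D3(BJ)/def2-SVP in the gas phase. The step as a whole comes with a reaction energy of -18.8 kcal/mol in electronic energy between the minima at the two ends of the path at ωB97M-V/def2-TZVP//B3LYP-D3(BJ)/def2-SVP in the gas phase. For the climb itself the computed result is a barrier of 62.9 kcal/mol in electronic energy above the complex of the two partners at ωB97M-V/def2-TZVP//B3LYP-D3(BJ)/def2-SVP in the gas phase. The blind forecast of 36.0 kcal/mol for the barrier in electronic energy above the complex of the two partners at ωB97M-V/def2-TZVP//B3LYP-D3(BJ)/def2-SVP in the gas phase came out 26.9 kcal/mol too low.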